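What the forecaster could see: the structures, the bonds that change, the level and the medium. What it could not see: any number of the calculation. The step as drawn is `C1CC1[NH2+:5][BH3-:4].COC[C:6](C(F)F)=[O:9]>>C1CC1[NH:5][BH2:4].COC[C@H:6](C(F)F)[OH:9]`. The step drawn here, read from left to right, is a transfer of two hydrogens from an amine borane to a carbonyl group. Partner A is `[BH3-:4][NH2+:5]C1CC1`, which bears H4, B4, N5 and H5, and partner B is `COC[C:6](=[O:9])C(F)F`, which bears C6 and O9.

Reading the drawing, N5 carries the cyclopropyl ring and H5, and it is bonded to B4, which carries H4. C6 is the carbonyl carbon, double-bonded to O9, with a difluoromethyl group on one side and a methoxymethyl group on the other. H4 has to travel from B4 to C6, and H5 from N5 to O9. So H5-O9 and H4-C6 form, while H5-N5 and B4-H4 break.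

The forecaster reasoned that hydride delivery to carbon would run ahead of proton delivery to oxygen. It argued that the negative charge on oxygen would become large only once carbon had begun accepting the hydride. Only then should the proton on nitrogen have something to move toward. The forecaster judged that the difluoromethyl group would make C6 a much better hydride acceptor than the carbon of a plain dialkyl ketone. It expected a barrier clearly below that of an unactivated ketone. With the hydride in the lead, H5 should still be largely bound to N5. The forecaster pictured H5-N5 as only modestly stretched and H5-O9 as still long. It concluded that the transition state would be early.

Now the calculation. It locates a saddle point with a single imaginary frequency of 487i cm-1. H4-C6 makes up 60% of the stretching of the four forming and breaking bonds in the imaginary mode, and H5-N5 makes up 5% of the stretching of the four forming and breaking bonds in the imaginary mode.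

Start with H5-N5, the bond that breaks. The path runs from an H5-N5 distance of 1.03 Å at the reactant end of the path to an H5-N5 distance of 1.10 Å at the transition state. The forecast of 1.12 Å for H5-N5 came out 0.02 Å too long, which counts as a hit.

Next comes H5-O9, the bond that forms. The optimised path has an H5-O9 distance of 0.97 Å at the product end of the path and, back at the saddle point, an H5-O9 distance of 1.47 Å at the transition state. The forecast of 1.60 Å for H5-O9 came out 0.13 Å too long.

For H4 on boron, the structures run from a B4-H4 distance of 1.23 Å at the reactant end of the path to a B4-H4 distance of 1.35 Å at the transition state. On the carbon side the product end has an H4-C6 distance of 1.11 Å at the product end of the path, and the saddle point has an H4-C6 distance of 1.43 Å at the transition state.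

The charges are IAO charges and the bond orders are of Wiberg's kind, in the IAO basis, at B3LYP-D3(BJ)/def2-SVP. At the saddle point the H5 side shows an H5-N5 bond order of 0.67 at the transition state and an H5-O9 bond order of 0.22. The H4 side shows a B4-H4 bond order of 0.55 and an H4-C6 bond order of 0.37. Beside these stand a C6-O9 bond order of 1.41 and a B4-N5 bond order of 0.87.

In terms of progress, H5-N5 has made 22% of its change in bond order, and H5-O9 has made 23% of its change in bond order. H5-O9 and H5-N5 are about equally far along at the transition state. For the other hydrogen, B4-H4 has made 44% of its change in bond order at the transition state, and H4-C6 has made 40% of its change in bond order. At the transition state, H5-N5 is less advanced than B4-H4. On average the four forming and breaking bonds stand at 32% of their change in bond order at the transition state, and the calculation has a synchronicity of 0.80 at the transition state. The blind forecast that the transition state would be early holds: the saddle point is early.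

Between the partners, partner A has given up 0.28 e of charge at the transition state, and partner B has taken up 0.28 e of charge at the transition state. At boron the charges run from -0.36 e on B4 at the reactant end of the path to -0.18 e on B4 at the transition state. At the carbonyl carbon they run from 0.38 e on C6 at the reactant end of the path to 0.26 e on C6 at the transition state.

Now the energies. The level is ωB97M-V/def2-TZVP//B3LYP-D3(BJ)/def2-SVP in the gas phase, the energies are given in electronic energy and a barrier is counted from the separated molecules, unless something else is named. Among the frontier orbitals, the gap from the HOMO of partner B to the LUMO of partner A at B3LYP-D3(BJ)/def2-SVP, 8.1 eV, is larger than the gap from the HOMO of partner A to the LUMO of partner B at B3LYP-D3(BJ)/def2-SVP, 5.8 eV. For the cost of reshaping the partners, the electronic distortion energy of partner A at B3LYP-D3(BJ)/def2-SVP in the gas phase, 14.8 kcal/mol, and that of partner B, 15.2 kcal/mol, are about the same. Set against that cost is an electronic interaction energy of -37.0 kcal/mol between the two distorted partners at the transition state at B3LYP-D3(BJ)/def2-SVP in the gas phase.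

Over the whole step there is a reaction energy that comes to -29.0 kcal/mol in electronic energy between the separate, relaxed molecules of the two sides at ωB97M-V/def2-TZVP//B3LYP-D3(BJ)/def2-SVP in the gas phase. Two barriers remain to be noted. The first is a barrier that comes to 10.0 kcal/mol in electronic energy above the complex of the two partners at ωB97M-V/def2-TZVP//B3LYP-D3(BJ)/def2-SVP in the gas phase. The second is a barrier that comes to 0.7 kcal/mol in electronic energy above the separated molecules at ωB97M-V/def2-TZVP//B3LYP-D3(BJ)/def2-SVP in the gas phase. The blind forecast of 17.0 kcal/mol for the barrier in electronic energy above the separated molecules at ωB97M-V/def2-TZVP//B3LYP-D3(BJ)/def2-SVP in the gas phase came out 16.3 kcal/mol too high.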